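`C[C:8]([CH:5]=[CH2:4])=[CH2:2].O=[N+]([O-])[C:3]#[C:1]C(F)(F)F>>C[C:8]1=[CH:5][CH2:4][C:1](C(F)(F)F)=[C:3]([N+](=O)[O-])[CH2:2]1`

`Br[C:8]([CH:5]=[CH2:4])=[CH2:2].O=[N+]([O-])[C:3]#[C:1]C(F)(F)F>>O=[N+]([O-])[C:3]1=[C:1](C(F)(F)F)[CH2:4][CH:5]=[C:8](Br)[CH2:2]1`

Each of the two reactions drawn here, read from left to right, is a Diels-Alder reaction with an alkyne as the dienophile.

Same skeleton in both, so that part first. The alkyne is identical: C1 and C3 share the triple bond, C3 carries a nitro group and C1 a trifluoromethyl group. The diene chain is also identical: C2 is double-bonded to C8, C8 singly bonded to C5, and C5 double-bonded to C4, with C2 and C4 as the methylene ends. Two bonds form, C4-C1 and C2-C3, and no bond breaks outright. C8-C2 and C4-C5 each drop to a single bond, C5-C8 rises to a double bond, and C1-C3 goes from triple to double. The one change sits on C8: the methyl member has a methyl group there, the bromo member a bromine atom. Note to self: C8 is an inner carbon of the chain, it takes part in neither new bond, and it stands next to C2, which does. Each product is a ring of six carbons, running C1, C3, C2, C8, C5, C4, with double bonds at C1-C3 and C5-C8 and methylene groups at C2 and C4. The nitro and trifluoromethyl groups stay on C3 and C1, and C8 keeps its methyl group or bromine atom.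

The level B3LYP-D3(BJ)/def2-SVP and the gas phase apply to every barrier here; two barriers that lie 1.0 kcal/mol or less apart count as too close to call; both kinds of energy rest on the geometries computed at B3LYP-D3(BJ)/def2-SVP, and the harmonic frequencies are computed there too; either member's barrier starts from the separated molecules; 298.15 K and 1 atm, ideal gas, are the conditions of the free energies; from two separated molecules a barrier in free energy also counts the free motion that is lost when the two move as one at the saddle point, which the electronic energy leaves out.

For the methyl member the barrier in electronic energy is 2.8 kcal/mol, for the bromo member it is 4.5 kcal/mol: the two lie 1.7 kcal/mol apart, and the methyl member has the lower barrier.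

In free energy one finds a barrier of 16.4 kcal/mol for the methyl member and of 18.8 kcal/mol for the bromo member, a gap of 2.4 kcal/mol with the methyl member as the lower.

With the change of the kind of energy the methyl member's barrier moves by +13.6 kcal/mol and the bromo member's by +14.3 kcal/mol; the gap, the bromo member's barrier less the methyl member's, goes from +1.7 kcal/mol to +2.4 kcal/mol: a move of 0.7 kcal/mol.

Taking the counted pairs of the class together, 215 pairs of 239 reactions, 12.5 kcal/mol is the median size of a barrier's move and 0.4 kcal/mol that of a gap's; eight of ten gaps move by 0.7 kcal/mol or less; of the 138 pairs with a called gap in electronic energy the order is the same in free energy for 126, the other way round for none and too close to call for 12; the class's count takes in this pair too.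

Should a further pair of this class come up, the gap in electronic energy carries over to free energy as it is, within 0.7 kcal/mol in eight cases of ten; a barrier by itself moves by 12.5 kcal/mol in the median, at least twice as far as a gap (0.4 kcal/mol); the 0.7 kcal/mol comes from the spread of the gaps' moves and says nothing of the error of the harmonic treatment.

For this pair the gap's move is 0.7 kcal/mol: within the 0.7 kcal/mol that covers eight cases of ten; the methyl member has the lower barrier in electronic energy and in free energy alike: the order holds.

How often such an estimate holds was counted on some computed cases of the class; for further cases it may hold less often.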